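How high is the barrier for this step? Before the answer, look at the drawing.

`O[C@H](C[C:1](c1cccs1)=[O:5])c1cccs1.[RuH2:4]<-1<-2(<-[P](C)(C)CC[NH:6]2CC[P]1(C)C)<-[C-]#[O+]>>O[C@H](C[C@@H:1](c1cccs1)[O-:5])c1cccs1.[RuH+:4]<-1<-2(<-[P](C)(C)CC[NH:6]2CC[P]1(C)C)<-[C-]#[O+]`

It holds a ketone with thiophene rings and a ruthenium hydride complex. What happens here is the shift of a hydride from a pincer complex of ruthenium to a carbonyl group, as far as the ion pair. The carbonyl carbon C1 bears a thiophene ring and, through a methylene group, a carbon with a hydroxyl group and another thiophene ring; O5 is the carbonyl oxygen. OrbMol v2 (a neural network potential) gave both energies and geometries.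

Now turn to the metal. The ligands on Ru4 at the start include carbon monoxide and an amine pincer with two dimethylphosphino arms. Beside these, Ru4 holds the hydride H4 and another hydride without a label, and the amine nitrogen N6 bears H6. By the drawing, C1-H4 forms, and Ru4-H4 breaks. In the end form, C1 is a stereocentre, O5 carries a negative charge and the metal a positive one, while H6 still sits on N6.

The drawing leaves several matters open. Do the partners meet before anything moves? The two drawn molecules lie together as one complex at the start. Can we quote lengths for the two ends of the step? No bond lengths are given for the start and the end, as too few were checked.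

How far along is the hydride at the top? At the top C1-H4 measures 1.65 Å, while Ru4-H4 is 1.77 Å at the top. What of the carbonyl and the path of H4? O5-C1 is 1.25 Å at the top, and at the top the angle Ru4-H4-C1 comes to 146°. Does the metal keep its hold on the pincer nitrogen? Ru4-N6 comes to 2.18 Å at the top. Does H6 join in? At the top O5···H6 comes to 1.79 Å, and at the top N6-H6 comes to 1.03 Å. The angle N6-H6-O5 measures 156° at the top.

Where does the step stop? The step ends at an ion pair, in which O5 is held by H6 on N6. Has H4 let go of the metal entirely? At the end H4 still bridges to Ru4, though no bond is drawn.

Now for the energies you asked about. OrbMol v2 aims to copy ωB97M-V/def2-TZVPD, and a small network taught at that level on similar steps corrected the electronic energies. Zero-point energy is not part of the electronic energies, and a hydrogen moves in this step. The measure is gas-phase electronic energy, from the starting form. This step carries an 8.0 kcal/mol barrier. Just one starting arrangement and conformer of the partners was followed. The end lies 1.7 kcal/mol above the start, and the ion pair faces a return barrier of 6.3 kcal/mol.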